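`Fc1ccc([Se@:9]([CH2:6][CH3:4])=[O:8])cc1`

Start at selenium. Se9 carries three groups as drawn: a benzene ring, an oxygen, O8, joined by a double bond, and an ethyl group attached through C6. The fluorine sits on the ring carbon opposite the one that bears Se9. The ethyl group runs from C6, the methylene next to selenium, to C4, its methyl end, and H4 is one of the hydrogens on C4. A chain runs H4, C4, C6, Se9, O8, so the hydrogen and the oxygen belong to one molecule.

The step as drawn is `Fc1ccc([Se@:9]([CH2:6][CH3:4])=[O:8])cc1>>[CH2:4]=[CH2:6].Fc1ccc([Se:9][OH:8])cc1`. The step drawn here, read from left to right, is a selenoxide syn elimination.

On the right of the arrow, C4 and C6 stand as a molecule of their own. Se9 keeps its bond to the ring, and O8 is drawn with a single bond to Se9 and with the former H4 on it. Comparing the two sides, H4-O8 forms, H4-C4 breaks and C6-Se9 breaks. C4-C6 rises to a double bond. What the drawing leaves open is the path between the two sides: the place of the transition state, its height, and the order in which the bonds change.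

For that path, energies are given in electronic energy at B3LYP-D3(BJ)/def2-SVP in the gas phase, unless something else is named, and a barrier is counted from the minimum at the reactant end of the path. Throughout, the bond orders are of Wiberg's kind, in the IAO basis.

H4 and O8 are the atoms to look at, and beside them the pair C6 and Se9. At 3% of the stretch of the path in which the bonds change the electronic energy at B3LYP-D3(BJ)/def2-SVP in the gas phase is 4.7 kcal/mol above the minimum at the reactant end of the path, with H4-O8 at 1.98 Å (bond order 0.06), H4-C4 at 1.11 Å (0.89), C6-Se9 at 2.13 Å (0.78).

Where on the path does the transition state lie? The transition state lies at 49% of the stretch of the path in which the bonds change.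

How high does it stand? The calculation finds a barrier of 19.1 kcal/mol in electronic energy above the minimum at the reactant end of the path at B3LYP-D3(BJ)/def2-SVP in the gas phase. Beside that value stands a barrier of 26.9 kcal/mol in electronic energy above the minimum at the reactant end of the path at ωB97M-V/def2-TZVP//B3LYP-D3(BJ)/def2-SVP in the gas phase.

How far has each changing bond come at the transition state? At the transition state, H4-O8, H4-C4 and C6-Se9 are about equally far along. And as an average? The three forming and breaking bonds have made 48% of their change in bond order at the transition state, on average: by that measure (under 40% early, over 60% late) it is central; where it lies on the way, in per cent of the stretch, is another measure.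

H4 passes from C4 to O8. Do H4-C4 and H4-O8 change together, or one after the other? Along the path H4-C4 and H4-O8 change together.

On the far side of the transition state, the bonds to look at are H4-O8 and C6-Se9. At 74% of the stretch of the path in which the bonds change the electronic energy at B3LYP-D3(BJ)/def2-SVP in the gas phase is 7.7 kcal/mol above the minimum at the reactant end of the path, with H4-O8 at 1.00 Å (bond order 0.76), H4-C4 at 1.79 Å (0.10), C6-Se9 at 2.67 Å (0.15). At 74% of that stretch the path is not yet at its end: the energy there lies 8.9 kcal/mol above the minimum at the product end of the path. The calculation gives a reaction energy of -1.2 kcal/mol in electronic energy between the minima at the two ends of the path at B3LYP-D3(BJ)/def2-SVP in the gas phase.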